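Which bonds have to be made and broken in `C[C:3](=[CH2:5])[C:6](C1OCCO1)=[N+:7]=[N-:8]>>C[C:3]1=[C:6](C2OCCO2)[N:7]=[N:8][CH2:5]1`? As drawn, from left to right, this step is a 1,5-electrocyclisation of a vinyldiazo compound to a 3H-pyrazole.

What stands on the left? An open chain of five reacting atoms. The methylene end C5 is joined by a double bond to C3, and C3 by a single bond to C6. C6 is doubly bonded to N7, and N7 doubly bonded to the terminal N8. N7 has a formal positive charge and N8 a formal negative one.

What stands on the right? A neutral five-membered ring made of three carbons and two neighbouring nitrogens.

Which bonds change? C5-N8 forms, and it closes the ring. No pair of atoms joined on the left comes apart. C5-C3 drops to a single bond, and C3-C6 rises to a double bond. On the right, N7 has a single bond to C6 and a double bond to N8, and neither nitrogen has a formal charge.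

What sits at the reacting atoms? C3 carries a methyl group. C6 carries a dioxolane ring, attached through the carbon between that ring's two oxygens. C5 has two hydrogens on both sides.

Each reaction energy is taken between the reactant and the product, each at its lowest located minimum; electronic energies in the gas phase are used throughout; the geometries come from B3LYP-D3(BJ)/def2-SVP and stay the same at both levels. This step's reaction energy reads -7.6 kcal/mol at B3LYP-D3(BJ)/def2-SVP and -14.2 kcal/mol at ωB97M-V/def2-TZVP: the reaction energy shifts by -6.6 kcal/mol. Within the class, over 99 counted steps, the median shift is -6.7 kcal/mol and eight of ten fall between -8.0 kcal/mol and -5.7 kcal/mol; among those counted, this step lies inside that span. For a further step of this class, take 6.7 kcal/mol off the value at B3LYP-D3(BJ)/def2-SVP, and the result estimates that step's reaction energy at ωB97M-V/def2-TZVP, give or take 1.3 kcal/mol, that span's farthest reach from its median; the margin is on the shift between the two levels alone, not on how accurate either level is. On this step: -7.6 kcal/mol less 6.7 kcal/mol gives -14.3 kcal/mol; the calculation at ωB97M-V/def2-TZVP has -14.2 kcal/mol, 0.1 kcal/mol away, inside the margin; if the 6.7 kcal/mol is left out, the gap comes to 6.6 kcal/mol.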